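`[cH:11]1[cH:3][n:9][n:8][cH:4][n:1]1.CS[C:2](C)=[CH2:5]>>CS[C@:2]1(C)[C@@H:4]2[N:8]=[N:9][C@@H:3]([CH:11]=[N:1]2)[CH2:5]1`

`[cH:11]1[cH:3][n:9][n:8][cH:4][n:1]1.CC(=O)[C:2](C)=[CH2:5]>>CC(=O)[C@:2]1(C)[C@@H:4]2[N:8]=[N:9][C@@H:3]([CH:11]=[N:1]2)[CH2:5]1`

The two reactions shown share their class: either one, taken from left to right as drawn, is a Diels-Alder reaction of an azine with an alkene or allene.

The single change between the two structures is the group on C2: the methylthio member carries a methylthio group there, the acetyl member an acetyl group. The left-hand side of each reaction holds two molecules: the azine, a six-membered ring running C11, C3, N9, N8, C4, N1, and an alkene whose double bond C5-C2 joins a methylene end, C5, to C2, which also bears a methyl group and the varied group. The right-hand side holds one bicyclic molecule, with C3 and C4 as bridgeheads joined by three bridges of two atoms each. For both reactions alike, two bonds form, C3-C5 and C4-C2, and no pair of bonded atoms comes apart. C5-C2 drops to a single bond. In the former ring, C3-N9, N8-C4, C11-C3 and C4-N1 are drawn as single bonds on the right-hand side, and N9-N8 and C11-N1 as double bonds. The changed group sits directly on C2, an atom whose bonds change, on both sides: through sulfur in the methylthio member, through the carbonyl carbon in the acetyl member.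

Neither the kind of energy nor the medium changes: each number is an electronic reaction energy in the gas phase; lower means further towards the negative; at 1.0 kcal/mol or less apart, two reaction energies are too close to call; one definition serves both members: right-hand side less left-hand side, taken between the separate, relaxed molecules of the two sides; the same structures, those optimised at B3LYP-D3(BJ)/def2-SVP, are used at both levels.

The reaction energies at B3LYP/def2-SVP are -0.5 kcal/mol (the methylthio member) and -2.0 kcal/mol (the acetyl member); the difference comes to 1.5 kcal/mol, and the lower value belongs to the acetyl member.

For the reaction energy at B3LYP-D3(BJ)/def2-SVP the calculation returns -11.2 kcal/mol for the methylthio member and -12.2 kcal/mol for the acetyl member: too close to call, the difference being 1.0 kcal/mol.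

The difference, the acetyl member's reaction energy less the methylthio member's, is itself a reaction energy: that of a formal exchange, the acetyl member's reaction run forwards and the methylthio member's run backwards.

The step from B3LYP/def2-SVP to B3LYP-D3(BJ)/def2-SVP changes the reaction energy of the methylthio member by -10.7 kcal/mol and that of the acetyl member by -10.2 kcal/mol; with its sign, the difference is -1.5 kcal/mol before and -1.0 kcal/mol after the change, 0.5 kcal/mol apart.

In this class, where 319 pairs of 277 reactions are counted, the median shift of a reaction energy is 10.3 kcal/mol in size, the median change of a difference 1.0 kcal/mol; eight in ten differences change by 2.0 kcal/mol or less; a lower member is named at B3LYP/def2-SVP in 261 pairs; at B3LYP-D3(BJ)/def2-SVP that member stays lower in 209, gives way in 1, and the call is too close in 51; the pairs counted for the class include this pair.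

If a further pair from the class is to be judged, the difference at B3LYP-D3(BJ)/def2-SVP can be put equal to the one at B3LYP/def2-SVP, a rule that is off by 2.0 kcal/mol or less eight times out of ten; in 209 of the 261 ranked pairs the lower member stays the same; for a single reaction energy the median shift is 10.3 kcal/mol: at least twice a difference's 1.0 kcal/mol; what is measured is the change of level, not the error of either level.

Carried over unchanged, this pair's difference would be off by 0.5 kcal/mol, within the 2.0 kcal/mol allowed; and a ranking is possible at B3LYP/def2-SVP (the acetyl member lower) but not at B3LYP-D3(BJ)/def2-SVP.

How often such an estimate holds was counted on some computed cases of the class; for further cases it may hold less often.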